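Student: Looking at `CN(C)C(=O)[C:1]1=[CH:5][C@@H:3](C)[O:4][C:2](=O)[CH2:6]1>>CN(C)C(=O)[C:1](/[CH:5]=[CH:3]/C)=[CH2:6].O=[C:2]=[O:4]`, which bonds have to be made and broken, and what sits at the atoms involved?

Tutor: Two bonds break, C6-C2 and C3-O4. The step drawn here, read from left to right, is a retro-hetero-Diels-Alder loss of carbon dioxide from a 3,6-dihydro-2-pyranone to a diene. The reactant `C[C@@H:3]1[CH:5]=[C:1](C(=O)N(C)C)[CH2:6][C:2](=O)[O:4]1` is a six-membered lactone ring of C1, C5, C3, O4, C2 and C6, with C2 as its carbonyl carbon. C1 carries the dimethylamide group and is double-bonded to C5, which has one hydrogen. C3 holds a hydrogen and a methyl group, and it is the one stereocentre as drawn. O4 joins C3 to C2, and C6 is a methylene between C2 and C1. With those two bonds gone, C2 leaves with O4 and its carbonyl oxygen as `O=[C:2]=[O:4]`, where O4-C2 rises to a double bond. In the other fragment, C6-C1 rises to a double bond, C5-C3 rises to a double bond, and C1-C5 drops to a single bond. The diene `[CH2:6]=[C:1](/[CH:5]=[CH:3]/C)C(=O)N(C)C` has a methylene end at C6, and its C5-C3 double bond is drawn trans, with C1 on one side and the methyl group on the other. Each barrier stands above the reactant at its lowest located minimum; no structure was relaxed in a solvent model: each such model acts on the gas-phase geometries as they are; the barriers told here are electronic energies, all at B3LYP-D3(BJ)/def2-SVP. For this step the calculation gives a barrier of 33.1 kcal/mol in the gas phase and of 32.0 kcal/mol in a conductor-like polarizable continuum model of toluene; the shift with the change of medium is -1.1 kcal/mol. With 493 steps of this class counted, the barrier shifts by a median of -1.2 kcal/mol, in eight of ten steps by -2.2 kcal/mol to -0.4 kcal/mol; this step belongs to those counted and lies within that span. With a further step of the class in view, its barrier in the gas phase less 1.2 kcal/mol stands for the one in the conductor-like model of toluene, the margin being 1.0 kcal/mol, the span's greatest distance from the median; that margin is on the change of medium alone; the margin of this class is larger than half of its median shift (1.0 kcal/mol against 1.2 kcal/mol): in eight of ten counted steps the barrier shifts the same way, by -2.2 kcal/mol at one end and -0.4 kcal/mol at the other. With this step's own numbers the rule reads 33.1 kcal/mol less 1.2 kcal/mol, or 31.9 kcal/mol, while the conductor-like model of toluene gives 32.0 kcal/mol, a distance of 0.1 kcal/mol, inside the margin; with nothing taken off the gap would be 1.1 kcal/mol.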